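Which groups sit on the reacting atoms in `Brc1ccc(-[c:7]2[n:9][n:4][cH:11][n:8][n:1]2)cc1.C[C:10]#[CH:3]>>C[C:10]1=[CH:3][C@@H:11]2[N:4]=[N:9][C@@:7]1(c1ccc(Br)cc1)[N:1]=[N:8]2`? You find a para-bromophenyl group on C7 and a hydrogen on C11, and across the triple bond a methyl group on C10 and a hydrogen on C3. The step drawn here, read from left to right, is a Diels-Alder reaction of an azine with an alkyne. What are the two molecules? `Brc1ccc(-[c:7]2[n:9][n:4][cH:11][n:8][n:1]2)cc1` is a tetrazine: a six-membered ring of C7, N9, N4, C11, N8 and N1, with its four nitrogens in two adjacent pairs and its two carbons opposite each other. `[CH:3]#[C:10]C` is propyne, a terminal alkyne with C3 as its open end. Which bonds change? Two bonds form, C7-C10 and C11-C3, and each ring carbon takes one alkyne carbon. Then C10-C3 drops to a double bond. In the ring, C7-N1, C7-N9, N8-C11 and N4-C11 each drop to a single bond, while N1-N8 and N9-N4 each rise to a double bond. What is new in the product, `C[C:10]1=[CH:3][C@H:11]2[N:8]=[N:1][C@:7]1(c1ccc(Br)cc1)[N:9]=[N:4]2`? You now have a bicyclic cage: C7 and C11 are bridgeheads, joined by three bridges of two atoms each, one of carbon and two of nitrogen, and each bridgehead now bears four single bonds. Gas phase, electronic energies, barriers from the separated molecules; the geometries come from B3LYP-D3(BJ)/def2-SVP. 17.7 kcal/mol at M06-2X/def2-TZVP, 17.6 kcal/mol at ωB97M-V/def2-TZVP: this step's barrier moves by -0.1 kcal/mol between the two. In its class the 182 steps computed alike have a median move of -0.2 kcal/mol; eight of ten are found in the span from -0.7 kcal/mol to +0.2 kcal/mol: this step lies inside that span. A small median move, -0.2 kcal/mol: the allowance is what to mind; for a next step computed alike, put the ωB97M-V/def2-TZVP barrier at the M06-2X/def2-TZVP barrier plus the class's median, allowance 0.5 kcal/mol: among the steps counted the allowance covered eight of ten or more. The bare distance between this step's two barriers is 0.1 kcal/mol; adding the median gives 17.5 kcal/mol and leaves 0.1 kcal/mol: within the allowance. This step belongs to the 182 steps counted.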